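How high is the barrier of this step, and which of its several numbers do I quote?

Start with the structures as drawn: `C[Si](C)(C)O[C@@H:4]1[C:9](C)=[C:7](C)[C:6]1=O>>C[Si](C)(C)O/[CH:4]=[C:9](\C)[C:7](C)=[C:6]=O`. The molecule on the left has a four-membered ring. C4 carries a siloxy group and a hydrogen, C9 and C7 each carry a methyl group and share the ring double bond, and C6 is the carbonyl carbon. Going across the arrow, C6-C4 breaks. C9-C4 rises to a double bond, C6-C7 rises to a double bond, and C7-C9 drops to a single bond.

The step drawn here, read from left to right, is an electrocyclic ring opening of a cyclobutenone to a vinylketene.

A forecaster saw these structures and no numbers. The forecaster reasoned that the siloxy oxygen on C4 would feed its lone pairs into the developing pi system. A donor on the breaking carbon should turn outward and bring the barrier well under that of a bare cyclobutenone. The forecaster thought the parent opening would be close to thermoneutral. It expected the conjugation gained by the siloxy oxygen and the ketene to make this open form slightly downhill.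

Now we need a reference point. Unless something else is named, an energy here is an electronic energy at ωB97M-V/def2-TZVP on geometries from B3LYP-D3(BJ)/def2-SVP in the gas phase, and a barrier is counted from the reactant at its lowest located minimum. From that starting point the calculation gives a barrier in electronic energy above the reactant at its lowest located minimum at ωB97M-V/def2-TZVP//B3LYP-D3(BJ)/def2-SVP in the gas phase that comes to 27.5 kcal/mol.

The blind forecast of 24.0 kcal/mol for the barrier in electronic energy above the reactant at its lowest located minimum at ωB97M-V/def2-TZVP//B3LYP-D3(BJ)/def2-SVP in the gas phase lies 3.5 kcal/mol under the calculated value.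

That figure is only the first rung of a ladder. The next rung is a barrier in electronic energy with zero-point energy above the reactant at its lowest located minimum at ωB97M-V/def2-TZVP//B3LYP-D3(BJ)/def2-SVP in the gas phase that comes to 25.8 kcal/mol. Above it stands a barrier in enthalpy above the reactant at its lowest located minimum at ωB97M-V/def2-TZVP//B3LYP-D3(BJ)/def2-SVP in the gas phase that comes to 25.9 kcal/mol.

The free energy of activation is the difference in free energy between the saddle point and the reactant, with vibrational and thermal terms included. Its plain form is a barrier in free energy (harmonic, 1 atm) above the reactant at its lowest located minimum at ωB97M-V/def2-TZVP//B3LYP-D3(BJ)/def2-SVP in the gas phase that comes to 25.8 kcal/mol. A new treatment of the vibrations brings a barrier in free energy (low modes after Grimme, 1 atm) above the reactant at its lowest located minimum at ωB97M-V/def2-TZVP//B3LYP-D3(BJ)/def2-SVP in the gas phase that comes to 25.8 kcal/mol. The other standard state brings a barrier in free energy (harmonic, 1 M) above the reactant at its lowest located minimum at ωB97M-V/def2-TZVP//B3LYP-D3(BJ)/def2-SVP in the gas phase that comes to 25.8 kcal/mol. With both changes in place, one arrives at a barrier in free energy (low modes after Grimme, 1 M) above the reactant at its lowest located minimum at ωB97M-V/def2-TZVP//B3LYP-D3(BJ)/def2-SVP in the gas phase that comes to 25.8 kcal/mol. As a shift, going from electronic energy to free energy (harmonic, 1 atm) at B3LYP-D3(BJ)/def2-SVP in the gas phase lowers the barrier, counted from the reactant at its lowest located minimum, by 1.7 kcal/mol. Alongside it, going from electronic energy to free energy (low modes after Grimme, 1 M) at B3LYP-D3(BJ)/def2-SVP in the gas phase lowers the barrier, counted from the reactant at its lowest located minimum, by 1.6 kcal/mol.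

Now keep the geometries and change the method. On the geometries optimised at B3LYP-D3(BJ)/def2-SVP, the saddle point's and those of the minima on both sides, the barrier in electronic energy above the reactant at its lowest located minimum in the gas phase comes to 24.1 kcal/mol at B3LYP-D3(BJ)/def2-SVP, 26.6 kcal/mol at PBE0-D3(BJ)/def2-SVP, 28.6 kcal/mol at ωB97X-D/def2-SVP and 27.5 kcal/mol at ωB97M-V/def2-TZVP. Two of these figures can also be read as shifts. Set against B3LYP-D3(BJ)/def2-SVP, PBE0-D3(BJ)/def2-SVP//B3LYP-D3(BJ)/def2-SVP raises the barrier, counted from the reactant at its lowest located minimum, by 2.5 kcal/mol, both in electronic energy in the gas phase. In the same way, set against B3LYP-D3(BJ)/def2-SVP, ωB97X-D/def2-SVP//B3LYP-D3(BJ)/def2-SVP raises the barrier, counted from the reactant at its lowest located minimum, by 4.5 kcal/mol, both in electronic energy in the gas phase.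

The surroundings of the molecule come last. Going from the gas phase to a conductor-like polarizable continuum model of acetonitrile at B3LYP-D3(BJ)/def2-SVP, in electronic energy, moves the barrier, counted from the reactant at its lowest located minimum, by 0.8 kcal/mol, which counts as about the same. Next, going from the gas phase to the SMD (solvation model based on density) continuum model of acetonitrile at B3LYP-D3(BJ)/def2-SVP, in electronic energy, raises the barrier, counted from the reactant at its lowest located minimum, by 1.1 kcal/mol. For the other solvent, going from the gas phase to a conductor-like polarizable continuum model of toluene at B3LYP-D3(BJ)/def2-SVP, in electronic energy, moves the barrier, counted from the reactant at its lowest located minimum, by 0.4 kcal/mol, which counts as about the same. Finally, going from the gas phase to the SMD (solvation model based on density) continuum model of toluene at B3LYP-D3(BJ)/def2-SVP, in electronic energy, moves the barrier, counted from the reactant at its lowest located minimum, by 1.0 kcal/mol, which counts as about the same.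

Where does the step lead? The path ends with a reaction energy of 5.4 kcal/mol in electronic energy between the minima at the two ends of the path at B3LYP-D3(BJ)/def2-SVP in the gas phase. It also carries a reaction energy of 6.5 kcal/mol in electronic energy between the minima at the two ends of the path at ωB97M-V/def2-TZVP//B3LYP-D3(BJ)/def2-SVP in the gas phase. The two sides show a reaction energy of 5.1 kcal/mol in electronic energy between the separate, relaxed molecules of the two sides at ωB97M-V/def2-TZVP//B3LYP-D3(BJ)/def2-SVP in the gas phase.

The blind forecast of -3.0 kcal/mol for the reaction energy in electronic energy between the separate, relaxed molecules of the two sides at ωB97M-V/def2-TZVP//B3LYP-D3(BJ)/def2-SVP in the gas phase lies 8.1 kcal/mol under the calculated value.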